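What does it cost an aryl radical to reach the terminal carbon of its own allyl group? The step as drawn is `CNC(=O)N(C[CH:7]=[CH2:3])c1ncc([C@@H](CO)C)c(Oc2cc(C)cnc2)[c:2]1>>c12N(C(=O)NC)C[CH:7][CH2:3][c:2]1c(c([C@H](C)CO)cn2)Oc1cc(C)cnc1`. In kind, the step is an attack of an aryl radical on an allyl group that makes a six-membered ring. Which groups flank the reacting atoms? In the reactant, the radical centre is C2, a carbon of the pyridine ring. One ring neighbour of C2 bears the urea nitrogen, and the other bears the aryloxy oxygen. The allyl group stands on that same urea nitrogen, through a methylene group attached to C7, and C7 is doubly bonded to the terminal carbon C3. One bond forms, C3-C2, and none breaks as drawn. C3-C7 turns into a single bond. In the product, C7 carries the radical centre and lies inside the new ring, together with C3 and C2.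

How close do C3 and C2 come at the transition state, and how much has the alkene bond stretched there? The optimised structures have C3-C2 of length 2.28 Å in the transition structure, set beside C3-C2 at 1.51 Å at the product end. For the alkene bond, the three structures show a C3-C7 length of 1.32 Å at the reactant end, a C3-C7 distance of 1.35 Å at the saddle and a C3-C7 distance of 1.48 Å at the product end.

What, then, is the energetic price of this geometry? Numbers mean gas-phase electronic energy, measured from the starting minimum. Both energies and geometries come from OrbMol v2, a neural network potential. The ring closure has a barrier that comes to 6.6 kcal/mol. And where does the step come out? The calculation returns a reaction energy of -36.2 kcal/mol between the path's two minima. A single starting conformer stands behind the barrier. The potential stands in for ωB97M-V in def2-TZVPD.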